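The ring of atoms in which the bonds change is the place to start in `C[C:3](O)([CH:2]=O)[NH2:5]>>[H]/[N:5]=[C:3](/C)O.O=[CH2:2]`: at the saddle point it holds four atoms, C2, C3, N5 and H5. The steps of one class all share one pattern of changing bonds between the same elements; in this step a carbon-hydrogen bond forms, a carbon-carbon bond breaks, a hydrogen-nitrogen bond breaks and a carbon-nitrogen single bond becomes a double bond; the members are steps that start from one molecule, taken from two public data sets and computed anew. Membership goes by the changing bonds and by which of them share an atom, not by what else the molecule bears; the largest member has 9 non-hydrogen atoms. The single starting molecule, `C[C:3]([NH2:5])(O)[CH:2]=O`, has C3 as its centre: this carbon carries four groups and no hydrogen, namely a methyl group, a hydroxyl group, the amino group of N5 and the formyl group of C2. N5 carries two hydrogens, H5 and one other, beside its bond to C3. C2 carries one hydrogen and a double bond to its oxygen, and its remaining bond is the one to C3. In the step, N5-H5 breaks and C2-H5 forms. C3-C2 breaks, which parts the molecule in two. C3-N5 rises to a double bond. One product is `[CH2:2]=O`, formaldehyde, in which C2 now bears the former H5 beside its other hydrogen. The other is `[H]/[N:5]=[C:3](/C)O`, in which C3 bears the methyl group, the hydroxyl group and the new double bond to N5, and N5 bears one hydrogen. Both barriers count from the minimum at the reactant end of the path, at B3LYP-D3(BJ)/def2-SVP in the gas phase, with geometries and harmonic frequencies of that level; in this class one molecule passes through the saddle point. The zero-point energy is the vibrational energy left at absolute zero; the saddle point's share less the starting point's is added to the electronic barrier. For this step the calculation gives 79.0 kcal/mol in electronic energy and 75.7 kcal/mol with zero-point energy: its correction is -3.3 kcal/mol. Four in five of 163 counted steps of the class show a correction from -6.6 kcal/mol to -3.5 kcal/mol, median -5.1 kcal/mol; this step's correction lies over that range. A margin of 1.6 kcal/mol around the electronic barrier less 5.1 kcal/mol took in at least four in five of these steps: keep it for a further step. Here: 73.9 kcal/mol with the median correction, 75.7 kcal/mol by the calculation: 1.8 kcal/mol apart, outside the margin.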